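Before any number, what do the drawn structures alone tell us? The step as drawn is `C1C[N+:9]([O-:2])=[CH:7]C1.C/[N:8]=[CH:6]/CC(F)(F)F>>C[N:8]1[O:2][N:9]2CCC[C@@H:7]2[C@@H:6]1CC(F)(F)F`. The left-hand molecule is a five-membered ring. In it N9 bears O2 and a formal positive charge, O2 bears a formal negative charge, and C7, doubly bonded to N9, carries one hydrogen and a ring methylene group. In the open-chain molecule N8 bears a methyl group, and C6, doubly bonded to N8, carries one hydrogen and a methylene group that holds the trifluoromethyl group. Which bonds must change? Two bonds form, C7-C6 and O2-N8. C7-N9 drops to a single bond, and C6-N8 drops to a single bond.

The step drawn here, read from left to right, is a 1,3-dipolar cycloaddition of a nitrone to an imine. This way round is one of two ways in which these two partners could add; calculation alone does not settle which way such partners take in an experiment.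

What has to be known next is where the geometries come from. The saddle point, of exo shape, and the minima on both sides were optimised at B3LYP-D3(BJ)/def2-SVP in the gas phase; every other level is a single point on those geometries. How high is the barrier at the geometry's own level? What do the other two levels give for this one saddle point? What do all three give for the reaction energy? And how large is each shift against the geometry's own level?

Energies are given in electronic energy at B3LYP-D3(BJ)/def2-SVP in the gas phase and a barrier is counted from the separated molecules, unless something else is named. The reference figure for the step is a barrier of 17.7 kcal/mol above the separated molecules, in electronic energy at B3LYP-D3(BJ)/def2-SVP in the gas phase. A first single point returns a barrier of 18.7 kcal/mol above the separated molecules, in electronic energy at ωB97X-D/def2-SVP//B3LYP-D3(BJ)/def2-SVP in the gas phase. A second single point returns a barrier of 22.6 kcal/mol above the separated molecules, in electronic energy at ωB97X-D/6-311+G(d,p)//B3LYP-D3(BJ)/def2-SVP in the gas phase.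

Now the two ends of the step: what separates them in energy? The reference level gives a 3.5 kcal/mol reaction energy between the separate, relaxed molecules of the two sides, in electronic energy at B3LYP-D3(BJ)/def2-SVP in the gas phase. The first single point returns a -2.2 kcal/mol reaction energy between the separate, relaxed molecules of the two sides, in electronic energy at ωB97X-D/def2-SVP//B3LYP-D3(BJ)/def2-SVP in the gas phase. The second returns a 3.1 kcal/mol reaction energy between the separate, relaxed molecules of the two sides, in electronic energy at ωB97X-D/6-311+G(d,p)//B3LYP-D3(BJ)/def2-SVP in the gas phase.

What remains to be known is the size of each shift in the barrier against the geometry's own level, taken in the same order. From B3LYP-D3(BJ)/def2-SVP to ωB97X-D/def2-SVP//B3LYP-D3(BJ)/def2-SVP the barrier, counted from the separated molecules, moves by 1.0 kcal/mol: the two values count as about the same; both barriers are in electronic energy in the gas phase. That leaves the other single point. From B3LYP-D3(BJ)/def2-SVP to ωB97X-D/6-311+G(d,p)//B3LYP-D3(BJ)/def2-SVP the barrier, counted from the separated molecules, rises by 4.9 kcal/mol; both barriers are in electronic energy in the gas phase.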